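In `N#CC[N:8]=[N+:6]=[N-:4].CN(C)[CH:1]=[CH2:7]>>CN(C)[C@@H:1]1[N:8](CC#N)[N:6]=[N:4][CH2:7]1` two bonds form, N8-C1 and N4-C7. As drawn, an azide that carries a cyanomethyl group adds across the carbon-carbon double bond of an enamine with a dimethylamino group, and a five-membered ring with one nitrogen-nitrogen double bond closes. For the names of the two molecules, partner A is `N#CC[N:8]=[N+:6]=[N-:4]`, which bears N4, N6 and N8, and partner B is `[CH2:7]=[CH:1]N(C)C`, which bears C1 and C7. In the calculation, the reactant end of the path is one complex in which the two partners lie side by side.

Reactant end of the path, transition state, product end: in that order, the labelled atoms' IAO charges, at B3LYP-D3(BJ)/def2-SVP, in e: N8 -0.29, -0.34, -0.14; N6 0.33, 0.13, -0.04; N4 -0.13, -0.18, -0.19; C1 -0.03, 0.03, 0.06; C7 -0.42, -0.33, -0.18. N6 is the middle nitrogen of the azide, drawn with a formal positive charge between N8 and N4, and the largest shift toward negative charge among the labelled atoms on the way to the transition state is N6's: 0.20 e.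

Bond by bond, the Wiberg order (IAO basis, at B3LYP-D3(BJ)/def2-SVP) at the reactant end of the path, the transition state, the product end: N8-C1 0.00, 0.13, 0.90; N4-C7 0.01, 0.46, 1.00; N8-N6 1.49, 1.38, 1.14; C1-C7 1.79, 1.41, 0.97; N6-N4 2.35, 1.99, 1.80. N4 is the terminal nitrogen of the azide and C7 the methylene end of the enamine, whereas N8 bears the cyanomethyl group and C1 the dimethylamino group; of the bonds that form or break, N4-C7, which forms, has come furthest at the transition state, 46% of its change in bond order, and N8-C1, which forms, least, 14%. The synchronicity at the transition state is 0.47: it is counted only over the bonds that form or break (N8-C1 and N4-C7), not over those that only change their order, and 1 would mean that all of them have gone through the same share of their change in bond order. The azide unit of three nitrogen atoms and the alkene carbons C1 and C7 make up the ring of five atoms at the transition state, and to reach its shape at the transition state partner A needs 23.6 kcal/mol of electronic energy and partner B 6.0 kcal/mol at B3LYP-D3(BJ)/def2-SVP in the gas phase: the larger part of the distortion is partner A's. Against this cost of distortion the computed structure has an electronic interaction energy of -25.7 kcal/mol between the two distorted partners at the transition state at B3LYP-D3(BJ)/def2-SVP in the gas phase. The Wiberg orders of an atom's own changing bonds, summed at the reactant end of the path, then at the transition state, then at the product end: N6 (N8-N6 and N6-N4): 3.84, 3.37, 2.94, with a value at the transition state that is neither its lowest nor its highest by as much as 0.10. For the addition of the azide to the enamine the calculation gives an 11.1 kcal/mol barrier in electronic energy above the separated molecules at ωB97M-V/def2-TZVP//B3LYP-D3(BJ)/def2-SVP in the gas phase.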